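Look at `C/[N:3]=[N+:7](\C)[N-:8]C(=O)C(F)F.[CH:4]#[CH:2]>>C[N:3]1[N:7](C)[N:8](C(=O)C(F)F)[CH:2]=[CH:4]1` and call the bonds by their atom labels: which have to be made, and which broken? The step drawn here, read from left to right, is a 1,3-dipolar cycloaddition of an azimine to an alkyne.

Two bonds have to be made, N3-C4 and N8-C2. You will find neither on the left of the arrow. And what has to be broken? No bond comes apart altogether in the drawing. N3-N7 drops to a single bond, and C4-C2, the triple bond of the alkyne, becomes a double bond.

Now meet the two molecules. The azimine `C/[N:3]=[N+:7](\C)[N-:8]C(=O)C(F)F` is a chain of three nitrogen atoms, with N7 in the middle and N3 and N8 at its ends. N3 carries a methyl group and is doubly bonded to N7. N7 carries the second methyl group and the formal positive charge. N8 carries the formal negative charge and an acyl group: it is bonded to a carbonyl carbon, and that carbon bears a difluoromethyl group. The partner `[CH:4]#[CH:2]` is acetylene, and C4 and C2 each carry one hydrogen and nothing else.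

Which atoms meet? N3 pairs with C4, and N8 pairs with C2. At the saddle point the reacting atoms form a ring of five atoms.

What is new in the product `C[N:3]1[CH:4]=[CH:2][N:8](C(=O)C(F)F)[N:7]1C`? It holds a five-membered ring of N3, N7, N8, C2 and C4, with both formal charges gone. N3 and N7 each keep their methyl group, N8 keeps its acyl group, and C2 and C4 each keep their hydrogen.

Counted from the separated molecules: electronic energies, gas phase, geometries from B3LYP-D3(BJ)/def2-SVP throughout. This step's barrier reads 13.2 kcal/mol at M06-2X/def2-TZVP and 12.1 kcal/mol at ωB97M-V/def2-TZVP, a move by -1.1 kcal/mol. That move has a median of -0.9 kcal/mol in its class (279 steps computed alike) and runs from -1.7 kcal/mol to -0.3 kcal/mol in eight of ten: this step lies inside that span. The barrier at M06-2X/def2-TZVP with the class's median added came within 0.8 kcal/mol of the barrier at ωB97M-V/def2-TZVP in eight of ten or more of these steps: allow for as much on a next step of the class. This step's own sum, 12.3 kcal/mol, misses its barrier at ωB97M-V/def2-TZVP by 0.2 kcal/mol: within the allowance; with nothing added the two barriers lie 1.1 kcal/mol apart; this step is itself among the 279 steps counted.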